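What is the barrier of the step below, and which numbers can stand for it? The step as drawn is `CC(=O)/[CH:3]=[N+:4](/C)[O-:8].CC(=O)OCC[C:1]#[CH:6]>>CC(=O)OCC[C:1]1=[CH:6][O:8][N:4](C)[C@H:3]1C(C)=O`. C3 carries an acetyl group and a hydrogen and is double-bonded to N4, and N4 carries a methyl group and O8. The alkyne carbon C1 carries a two-carbon chain that ends in an acetate ester group, and the alkyne carbon C6 carries a hydrogen. The drawing has C3-C1 and O8-C6 as new bonds, so a ring of five atoms closes. As drawn, from left to right, this step is a 1,3-dipolar cycloaddition of a nitrone to an alkyne.

The forecaster reasoned that the acetyl group would lower the frontier orbitals of the dipole, and that the alkyne would supply the electrons. It reasoned that C6 would be the more nucleophilic alkyne end, and it judged the joining of that end to the oxygen the less well matched choice. It expected this mismatch to raise the barrier. The forecaster reasoned that an alkyne pi bond and the charge separation of the nitrone would give way to two sigma bonds, and it expected an exothermic step.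

For the height of the saddle point, the level is ωB97M-V/def2-TZVP//B3LYP-D3(BJ)/def2-SVP in the gas phase, the energies are given in electronic energy and a barrier is counted from the separated molecules, unless something else is named. The saddle point has a 9.7 kcal/mol barrier in electronic energy above the separated molecules at ωB97M-V/def2-TZVP//B3LYP-D3(BJ)/def2-SVP in the gas phase. The blind forecast of 22.0 kcal/mol for the barrier in electronic energy above the separated molecules at ωB97M-V/def2-TZVP//B3LYP-D3(BJ)/def2-SVP in the gas phase came out 12.3 kcal/mol too high.

This figure is one of several for the same saddle point. Zero-point energy comes first, with an 11.0 kcal/mol barrier in electronic energy with zero-point energy above the separated molecules at ωB97M-V/def2-TZVP//B3LYP-D3(BJ)/def2-SVP in the gas phase. Enthalpy comes next, with a 10.3 kcal/mol barrier in enthalpy above the separated molecules at ωB97M-V/def2-TZVP//B3LYP-D3(BJ)/def2-SVP in the gas phase. Passing to free energy brings a 25.1 kcal/mol barrier in free energy (harmonic, 1 atm) above the separated molecules at ωB97M-V/def2-TZVP//B3LYP-D3(BJ)/def2-SVP in the gas phase.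

The treatment of low modes after Grimme gives each vibration an entropy between that of a harmonic oscillator and that of a free rotor, closer to the rotor the softer the vibration, while zero-point energy and enthalpy stay harmonic. With the low modes treated this way, the calculation arrives at a 25.5 kcal/mol barrier in free energy (low modes after Grimme, 1 atm) above the separated molecules at ωB97M-V/def2-TZVP//B3LYP-D3(BJ)/def2-SVP in the gas phase. A change of standard state remains. In the harmonic treatment it leads to a 23.3 kcal/mol barrier in free energy (harmonic, 1 M) above the separated molecules at ωB97M-V/def2-TZVP//B3LYP-D3(BJ)/def2-SVP in the gas phase, and with the low modes after Grimme the saddle point stands at a 23.6 kcal/mol barrier in free energy (low modes after Grimme, 1 M) above the separated molecules at ωB97M-V/def2-TZVP//B3LYP-D3(BJ)/def2-SVP in the gas phase.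

The zero of the count is a choice as well. A second starting point is the complex of the two partners. Counted from there, the saddle point has a 20.2 kcal/mol barrier in electronic energy above the complex of the two partners at ωB97M-V/def2-TZVP//B3LYP-D3(BJ)/def2-SVP in the gas phase. The free-energy counterpart from the same complex is a 21.8 kcal/mol barrier in free energy (low modes after Grimme, 1 M) above the complex of the two partners at ωB97M-V/def2-TZVP//B3LYP-D3(BJ)/def2-SVP in the gas phase.

Where does the step lead? The product holds a ring of five atoms with C1 and C6 joined by a double bond, and with C3 and N4 now joined by a single bond. The path has a -37.1 kcal/mol reaction energy in electronic energy between the minima at the two ends of the path at B3LYP-D3(BJ)/def2-SVP in the gas phase. The step has a -41.5 kcal/mol reaction energy in electronic energy between the minima at the two ends of the path at ωB97M-V/def2-TZVP//B3LYP-D3(BJ)/def2-SVP in the gas phase. The reaction has a -52.0 kcal/mol reaction energy in electronic energy between the separate, relaxed molecules of the two sides at ωB97M-V/def2-TZVP//B3LYP-D3(BJ)/def2-SVP in the gas phase. On the energy of the whole reaction, the blind forecast of -38.0 kcal/mol for the reaction energy in electronic energy between the separate, relaxed molecules of the two sides at ωB97M-V/def2-TZVP//B3LYP-D3(BJ)/def2-SVP in the gas phase came out 14.0 kcal/mol too high.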